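The reaction `[N-:7]=[N+:4]=[O:6].CCCC[C:5]#[CH:3]>>CCCC[c:5]1[o:6][n:4][n:7][cH:3]1` brings together two small partners. On the alkyne the butyl chain sits on C5 and a hydrogen sits on C3. In nitrous oxide N4 stands between the terminal atoms N7 and O6, and neither end bears a substituent. As drawn, from left to right, this step is a 1,3-dipolar cycloaddition of nitrous oxide to an alkyne. Two new bonds are drawn: O6-C5 forms at the butyl-bearing carbon and N7-C3 forms at the carbon with the hydrogen. The product `CCCCc1cnno1` is a five-membered ring.

The forecaster thought nitrous oxide a reluctant partner, and it reasoned that bending this stable molecule while two bonds build should be costly. The forecaster expected weak orbital overlap at the transition state. For the overall step one would expect a gain from trading two pi bonds for two sigma bonds. The forecaster reasoned that the weak nitrogen-oxygen and nitrogen-nitrogen bonds of the product would shrink that gain. It thought the stable dipole would shrink it too.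

For all that follows, unless the sentence names something else, read every energy as electronic energy at ωB97M-V/def2-TZVP on geometries from B3LYP-D3(BJ)/def2-SVP in the gas phase and every barrier as measured from the separated molecules. The climb to the saddle point comes out as a 28.1 kcal/mol barrier at ωB97M-V/def2-TZVP//B3LYP-D3(BJ)/def2-SVP in the gas phase, in electronic energy, above the separated molecules. The blind forecast of 29.0 kcal/mol for the barrier in electronic energy above the separated molecules at ωB97M-V/def2-TZVP//B3LYP-D3(BJ)/def2-SVP in the gas phase was 0.9 kcal/mol too high, which counts as a hit.

Other kinds of energy give other numbers for this same saddle point. The next rung is a 28.6 kcal/mol barrier at ωB97M-V/def2-TZVP//B3LYP-D3(BJ)/def2-SVP in the gas phase, in electronic energy with zero-point energy, above the separated molecules. Then stands a 28.0 kcal/mol barrier at ωB97M-V/def2-TZVP//B3LYP-D3(BJ)/def2-SVP in the gas phase, in enthalpy, above the separated molecules. The free energy appears as a 38.7 kcal/mol barrier at ωB97M-V/def2-TZVP//B3LYP-D3(BJ)/def2-SVP in the gas phase, in free energy (harmonic, 1 atm), above the separated molecules. Treating the low modes separately yields a 39.3 kcal/mol barrier at ωB97M-V/def2-TZVP//B3LYP-D3(BJ)/def2-SVP in the gas phase, in free energy (low modes after Grimme, 1 atm), above the separated molecules. The standard state of a free energy for dissolved species is the fixed reference concentration at which each species is counted, in place of a fixed reference pressure. On that footing the harmonic treatment yields a 36.8 kcal/mol barrier at ωB97M-V/def2-TZVP//B3LYP-D3(BJ)/def2-SVP in the gas phase, in free energy (harmonic, 1 M), above the separated molecules. The low-mode treatment arrives at a 37.4 kcal/mol barrier at ωB97M-V/def2-TZVP//B3LYP-D3(BJ)/def2-SVP in the gas phase, in free energy (low modes after Grimme, 1 M), above the separated molecules.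

The same geometries can be scored again at other levels: the barrier in electronic energy above the separated molecules in the gas phase, always with the saddle point and the minima on both sides as optimised at B3LYP-D3(BJ)/def2-SVP, comes to 22.7 kcal/mol at B3LYP-D3(BJ)/def2-SVP, 25.6 kcal/mol at B3LYP-D3(BJ)/def2-TZVP, 23.0 kcal/mol at PBE0-D3(BJ)/def2-SVP, 28.1 kcal/mol at ωB97X-D/6-311+G(d,p) and 28.1 kcal/mol at ωB97M-V/def2-TZVP. Each can be set beside the level of the geometry. In the first comparison, in electronic energy in the gas phase, the change from B3LYP-D3(BJ)/def2-SVP to B3LYP-D3(BJ)/def2-TZVP//B3LYP-D3(BJ)/def2-SVP raises the barrier, counted from the separated molecules, by 2.9 kcal/mol. In the second, in electronic energy in the gas phase, the change from B3LYP-D3(BJ)/def2-SVP to PBE0-D3(BJ)/def2-SVP//B3LYP-D3(BJ)/def2-SVP moves the barrier, counted from the separated molecules, by 0.3 kcal/mol: the two values count as about the same. In the third, in electronic energy in the gas phase, the change from B3LYP-D3(BJ)/def2-SVP to ωB97X-D/6-311+G(d,p)//B3LYP-D3(BJ)/def2-SVP raises the barrier, counted from the separated molecules, by 5.4 kcal/mol.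

Continuum media come last. In the first case, at B3LYP-D3(BJ)/def2-SVP, in electronic energy, a conductor-like polarizable continuum model of acetonitrile in place of the gas phase raises the barrier, counted from the separated molecules, by 1.5 kcal/mol. In the second, at B3LYP-D3(BJ)/def2-SVP, in electronic energy, the SMD (solvation model based on density) continuum model of acetonitrile in place of the gas phase moves the barrier, counted from the separated molecules, by 0.5 kcal/mol: the two values count as about the same. In the third, at B3LYP-D3(BJ)/def2-SVP, in electronic energy, a conductor-like polarizable continuum model of toluene in place of the gas phase moves the barrier, counted from the separated molecules, by 0.9 kcal/mol: the two values count as about the same. In the fourth, at B3LYP-D3(BJ)/def2-SVP, in electronic energy, the SMD (solvation model based on density) continuum model of toluene in place of the gas phase moves the barrier, counted from the separated molecules, by 0.1 kcal/mol: the two values count as about the same.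

What remains is where the step leads. The calculation gives a -44.2 kcal/mol reaction energy at ωB97M-V/def2-TZVP//B3LYP-D3(BJ)/def2-SVP in the gas phase, in electronic energy, between the minima at the two ends of the path. The path also carries a -42.4 kcal/mol reaction energy at B3LYP-D3(BJ)/def2-SVP in the gas phase, in electronic energy, between the minima at the two ends of the path. The step has a -47.0 kcal/mol reaction energy at ωB97M-V/def2-TZVP//B3LYP-D3(BJ)/def2-SVP in the gas phase, in electronic energy, between the separate, relaxed molecules of the two sides. The blind forecast of -36.0 kcal/mol for the reaction energy in electronic energy between the separate, relaxed molecules of the two sides at ωB97M-V/def2-TZVP//B3LYP-D3(BJ)/def2-SVP in the gas phase was 11.0 kcal/mol too high.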